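Here is my step: `C[N:9]1[C:1](=[O:6])[C:8](=O)[C:2](Cl)=[C:3]1Cl>>C/[N:9]=[C:3](\Cl)[C:2](Cl)=[C:8]=O.[C-:1]#[O+:6]`.

The forecaster reasoned that the bond joining the two carbonyl carbons should be the weakest in the ring. It argued that C1-C8 should stretch willingly, since both of its ends would be electron-poor already.

I pause and read the drawing myself. The ring has five atoms: N9, C1, C8, C2 and C3. N9 carries the methyl group. C1 carries O6 as a carbonyl oxygen. C8 carries the second carbonyl oxygen. C2 and C3 each carry a chlorine, and they share the ring's double bond. The step drawn here, read from left to right, is a loss of carbon monoxide from a pyrrole-2,3-dione to an imidoylketene. Two bonds break, N9-C1 and C1-C8, and both of them end on C1. So C1 leaves the ring with O6 as carbon monoxide, and C1-O6 rises to a triple bond. The four ring atoms that stay must reorganise. N9-C3 rises to a double bond. C2-C3 drops to a single bond. C8-C2 rises to a double bond, and C8 becomes the central carbon of the ketene. The product side has two species: the open-chain ketene and carbon monoxide.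

Back to the forecaster. The forecaster reasoned that N9-C1 should stretch less than C1-C8. It thought that lone-pair donation from nitrogen would reinforce this amide bond. It expected C1-C8 to be stretched a good deal at the saddle point, and it expected N9-C1 to stay the shorter of the two. The forecaster argued that a genuine amide bond must break while the ketene forms, and it expected a barrier to match. The forecaster judged that the release of carbon monoxide and the gain in conjugation should leave the step close to thermoneutral or mildly endothermic. It concluded that the transition state should then stand roughly midway between the two ends.

That is everything on the table before any number. I turn to the computed path. The path runs in one stage. The saddle point carries a single imaginary frequency of 194i cm-1.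

Height comes first. Unless something else is named, barriers are counted from the minimum at the reactant end of the path and given in electronic energy with zero-point energy, in the gas phase, at ωB97M-V/def2-TZVP//B3LYP-D3(BJ)/def2-SVP. For this step the calculation gives a barrier that comes to 38.9 kcal/mol in electronic energy with zero-point energy above the minimum at the reactant end of the path at ωB97M-V/def2-TZVP//B3LYP-D3(BJ)/def2-SVP in the gas phase. The blind forecast of 48.0 kcal/mol for the barrier in electronic energy with zero-point energy above the minimum at the reactant end of the path at ωB97M-V/def2-TZVP//B3LYP-D3(BJ)/def2-SVP in the gas phase proved 9.1 kcal/mol too high. The whole step comes with a reaction energy of 23.3 kcal/mol in electronic energy with zero-point energy between the minima at the two ends of the path at ωB97M-V/def2-TZVP//B3LYP-D3(BJ)/def2-SVP in the gas phase. At this level and between these minima, the step is more endothermic than the forecaster expected.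

Now the geometry of the two breaking bonds, one at a time. I begin with the bond to nitrogen. The ring offers N9-C1 at 1.40 Å at the reactant end of the path. The optimised saddle point has N9-C1 at 2.18 Å at the transition state. The forecast of 1.85 Å for N9-C1 proved 0.33 Å too short.

Then the bond between the carbonyl carbons. The ring offers C1-C8 at 1.57 Å at the reactant end of the path. The same saddle point has C1-C8 at 2.23 Å at the transition state. The forecast of 2.05 Å for C1-C8 proved 0.18 Å too short. The guess that N9-C1 would stretch less than C1-C8 does not hold: it has lengthened more from the reactant end, though it does stay the shorter bond.

What does the motion at the saddle point look like? I ask the imaginary mode. N9-C1 makes up 37% of the stretching of the two breaking bonds in the imaginary mode, and C1-C8 makes up 63% of the stretching of the two breaking bonds in the imaginary mode.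

I need one more measure. By bond order is meant the Wiberg bond order in the IAO basis, by charge the IAO charge, at B3LYP-D3(BJ)/def2-SVP. I start with the two breaking bonds. The bond order of N9-C1 at the transition state, 0.24, and that of C1-C8, 0.26, are about the same. Around the remaining atoms I read a bond order of 1.75 for N9-C3 at the transition state and a bond order of 1.12 for C2-C3. On the ketene side I read a bond order of 1.46 for C8-C2. The departing fragment shows a bond order of 2.38 for C1-O6. How even is the breaking of the two bonds? The structure has a synchronicity of 0.94 at the transition state.

One question remains: where along the path does the saddle point stand? N9-C1 has covered 79% of the way to its product bond order at the transition state. C1-C8 has covered 70% of the way to its product bond order. On average the two breaking bonds stand at 75% of their change in bond order. The blind forecast that the transition state would be central does not hold: this is a late transition state.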